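`C[CH2:9][OH:3].CC[C:8](C(F)(F)F)=[O:4]`

Notes to self, reading the structures before any energy. On the alcohol side C9 carries a methyl group, the hydroxyl group with O3 and H3, and the hydrogen H9. On the ketone side C8 carries an ethyl group and a trifluoromethyl group, and it is double-bonded to O4. The whole step as drawn: `C[CH2:9][OH:3].CC[C:8](C(F)(F)F)=[O:4]>>C[CH:9]=[O:3].CC[C@H:8](C(F)(F)F)[OH:4]`. H9-C9 breaks and H9-C8 forms; O3-H3 breaks and H3-O4 forms. Two bonds to hydrogen form and two break. C9-O3 rises to a double bond and C8-O4 drops to a single bond. The right side holds an aldehyde, with a hydrogen left on C9, and a secondary alcohol, with the trifluoromethyl group still on C8.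

As drawn, from left to right, this step is an uncatalysed transfer of two hydrogens from an alcohol to a carbonyl group.

The saddle point of this step and the minima on both sides were optimised at B3LYP-D3(BJ)/def2-SVP in the gas phase. Every other level below is a single point on those structures. Three things are open. How high does the saddle point stand above the separated molecules? How far does that number differ from one level to another? And what energy lies between the two sides of the step, level by level? Unless something else is named, barriers are counted from the separated molecules and given in electronic energy, in the gas phase, at B3LYP-D3(BJ)/def2-SVP.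

Shifts come first, and I keep the levels in one order all the way through, alphabetical by name. Start at the top of that order. From B3LYP-D3(BJ)/def2-SVP to B3LYP/6-31G(d)//B3LYP-D3(BJ)/def2-SVP the barrier, counted from the separated molecules, rises by 8.4 kcal/mol; both barriers are in electronic energy in the gas phase. Next, from B3LYP-D3(BJ)/def2-SVP to M06-2X/def2-TZVP//B3LYP-D3(BJ)/def2-SVP the barrier, counted from the separated molecules, rises by 8.0 kcal/mol; both barriers are in electronic energy in the gas phase. For the third level, from B3LYP-D3(BJ)/def2-SVP to ωB97M-V/def2-TZVP//B3LYP-D3(BJ)/def2-SVP the barrier, counted from the separated molecules, rises by 9.1 kcal/mol; both barriers are in electronic energy in the gas phase. That leaves the last one, and from B3LYP-D3(BJ)/def2-SVP to ωB97X-D/def2-SVP//B3LYP-D3(BJ)/def2-SVP the barrier, counted from the separated molecules, rises by 3.6 kcal/mol; both barriers are in electronic energy in the gas phase.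

Now the barriers themselves, in that same order, beginning with the level of the structures. With the saddle point and the minima on both sides kept as optimised at B3LYP-D3(BJ)/def2-SVP, the barrier in electronic energy above the separated molecules in the gas phase comes to 17.5 kcal/mol at B3LYP-D3(BJ)/def2-SVP, 25.9 kcal/mol at B3LYP/6-31G(d), 25.5 kcal/mol at M06-2X/def2-TZVP, 26.6 kcal/mol at ωB97M-V/def2-TZVP and 21.1 kcal/mol at ωB97X-D/def2-SVP.

Then the remaining question, the energy between the two sides, in the same order again. For the level of the structures, the step comes out with a reaction energy that comes to -5.0 kcal/mol in electronic energy between the separate, relaxed molecules of the two sides at B3LYP-D3(BJ)/def2-SVP in the gas phase. With the next level in the order, the calculation has a reaction energy that comes to -3.9 kcal/mol in electronic energy between the separate, relaxed molecules of the two sides at B3LYP/6-31G(d)//B3LYP-D3(BJ)/def2-SVP in the gas phase. Next comes a reaction energy that comes to -5.3 kcal/mol in electronic energy between the separate, relaxed molecules of the two sides at M06-2X/def2-TZVP//B3LYP-D3(BJ)/def2-SVP in the gas phase. After that stands a reaction energy that comes to -5.1 kcal/mol in electronic energy between the separate, relaxed molecules of the two sides at ωB97M-V/def2-TZVP//B3LYP-D3(BJ)/def2-SVP in the gas phase. The order closes with a reaction energy that comes to -5.2 kcal/mol in electronic energy between the separate, relaxed molecules of the two sides at ωB97X-D/def2-SVP//B3LYP-D3(BJ)/def2-SVP in the gas phase.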